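`N#C[C:5]#[N+:1][O-:9].CN(C)/[CH:2]=[CH:8]/C#N`

Two bonds have to be made: C5-C8 forms between the carbon of the nitrile oxide and the alkene carbon that bears the cyano group, and O9-C2 forms between the oxygen of the nitrile oxide and the alkene carbon that bears the dimethylamino group. Of the bonds already present, C5-N1 drops from the triple bond of the reactant to a double bond, and C8-C2 drops to a single bond. The first reactant is the nitrile oxide `N#C[C:5]#[N+:1][O-:9]`. N1 carries the positive formal charge and O9, attached to N1, carries the negative one. The sole substituent on C5 is a cyano group. The second reactant is the alkene `CN(C)/[CH:2]=[CH:8]/C#N`, in which C2 and C8 each carry one hydrogen. C2 bears a dimethylamino group through its nitrogen atom, and C8 bears a cyano group, so C2 is the beta carbon of this unsaturated nitrile. The two groups stand trans across the double bond as drawn. The product `CN(C)[C@H:2]1[O:9][N:1]=[C:5](C#N)[C@@H:8]1C#N` is a neutral isoxazoline, a ring of five atoms that runs C2, O9, N1, C5, C8 and back to C2. The nitrile oxide supplies three of these ring atoms, and the alkene supplies the other two. The dimethylamino group stays on C2, which is now a saturated ring carbon next to the ring oxygen and keeps its hydrogen. The cyano group of the nitrile oxide stays on C5, the carbon of the ring's carbon-nitrogen double bond. The cyano group of the alkene stays on C8, the saturated ring carbon between C5 and C2, which also keeps its hydrogen. The two cyano groups therefore sit on neighbouring ring atoms, and the formal charges of the reactant are gone. This reaction's class has a card, which rests on 33 reactions of our own computing; each is, as drawn, a 1,3-dipolar cycloaddition of a nitrile oxide to an alkene, and has a path that joins its two ends; all of them pair a nitrile oxide with an (E)-1,2-disubstituted alkene, and vary in the group on the nitrile oxide's carbon and in the (E) group on the beta carbon of the unsaturated nitrile. Energies are electronic energies at ωB97M-V/def2-TZVP//B3LYP-D3(BJ)/def2-SVP in the gas phase; a barrier counts from the separated molecules. From 10.8 kcal/mol to 21.3 kcal/mol run the middle eight tenths of the card's barriers; the median of all is 14.0 kcal/mol. How far such an estimate carries, the members show: left out in turn and given the median of the others, they are missed by 4.5 kcal/mol on the mean; for 9% of them the estimate lies within two kcal/mol. Made without this reaction, the estimate is 15.1 kcal/mol. The barrier from the calculation itself is 10.5 kcal/mol. Against the card's middle eight tenths this barrier lies under the span's lower end. The estimate came out 4.6 kcal/mol too high, a miss about as large as the card's mean error of 4.5 kcal/mol. At the saddle point, for C5-C8 eight of ten of the card's reactions have 2.04 Å to 2.20 Å, the card estimates 2.13 Å, and the calculation gives 2.19 Å; for O9-C2 eight of ten of the card's reactions have 2.25 Å to 2.45 Å, the card estimates 2.31 Å, and the calculation gives 2.60 Å. By how far its bonds have changed, this is an early transition state.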